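`O=[C:2]([N:8]=[N+:1]=[N-:6])[C:7]1(c2ccccn2)CC1>>[N:6]#[N:1].O=[C:2]=[N:8][C:7]1(c2ccccn2)CC1`

`COC[C:7]1([C:2](=O)[N:8]=[N+:1]=[N-:6])CC1>>COC[C:7]1([N:8]=[C:2]=O)CC1.[N:1]#[N:6]`

Read from left to right, both reactions drawn here are of one class: each is a Curtius rearrangement.

The single change between the two structures is the group on C7: the 2-pyridyl member carries a pyridine ring, bonded through the carbon next to its ring nitrogen, and the methoxymethyl member carries a methylene group that bears a methoxy group. Each reactant is an acyl azide. In each, C7 is a quaternary carbon of a ring of three carbons, and it bears the carbonyl carbon C2, which holds the oxygen and the azide chain of N8, N1 and N6. In both reactions the C7-C2 bond breaks and the C7-N8 bond forms. The N8-N1 bond breaks in the same step, and N1 and N6 depart as dinitrogen, drawn with a triple bond. The C2-N8 bond rises to a double bond. The varied group sits directly on C7, the atom at which one bond forms and another breaks; it is bonded to neither C2 nor N8. The other product of each reaction is an isocyanate, in which N8 stands on C7 and C2 holds the oxygen, with the ring of three carbons and the varied group still in place.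

The level and the medium stay the same throughout: B3LYP-D3(BJ)/def2-SVP, in the gas phase; a gap is called only where it is larger than 1.0 kcal/mol; both kinds of energy are computed on one set of geometries, optimised at B3LYP-D3(BJ)/def2-SVP, with the harmonic frequencies from there; both members' barriers are counted from the reactant at its lowest located minimum; the free energies are for 298.15 K, each molecule taken as an ideal gas at 1 atm.

The 2-pyridyl member's barrier stands at 38.6 kcal/mol and the methoxymethyl member's at 41.2 kcal/mol in electronic energy, a gap of 2.6 kcal/mol with the 2-pyridyl member as the lower.

In free energy the barrier is 34.4 kcal/mol for the 2-pyridyl member and 37.4 kcal/mol for the methoxymethyl member: the two lie 3.0 kcal/mol apart, and the 2-pyridyl member has the lower barrier.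

From electronic energy to free energy the 2-pyridyl member's barrier moves by -4.2 kcal/mol and the methoxymethyl member's by -3.8 kcal/mol; the gap between the two, counted as the methoxymethyl member's barrier less the 2-pyridyl member's, changes from +2.6 kcal/mol to +3.0 kcal/mol, by 0.4 kcal/mol.

For the 297 pairs counted in this class, which 203 reactions make up, the same change of the kind of energy moves a barrier by 3.7 kcal/mol in the median and a pair's gap by 0.4 kcal/mol, sizes without sign; eight of ten gaps move by 0.6 kcal/mol or less; among the 146 pairs with a called gap in electronic energy the order is the same in free energy for 126, the other way round for none and too close to call for 20; this pair is among those counted.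

Turning to a further pair of the class, take the gap in electronic energy as the estimate of the gap in free energy, usually to within 0.6 kcal/mol; a barrier by itself moves by 3.7 kcal/mol in the median, at least twice as far as a gap (0.4 kcal/mol); how true the harmonic treatment is lies outside these numbers.

With 0.4 kcal/mol, the move of this pair's gap lies within the allowance of 0.6 kcal/mol; the 2-pyridyl member has the lower barrier in electronic energy and in free energy alike: the order holds.

How often such an estimate holds was counted on some computed cases of the class; for further cases it may hold less often.

Outside that comparison, on the same geometries, the more reliable ωB97M-V/def2-TZVP gives electronic barriers of 29.7 kcal/mol for the 2-pyridyl member and 32.3 kcal/mol for the methoxymethyl member.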